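`C[C:14]1=[N:13][O:12][C:4](N)([CH3:6])C1>>C[C:14]1([CH3:6])C[C:4](=[NH2+])[O:12][N-:13]1` is the first reaction, and `C[C:3]([OH:15])([CH2:7]N)[CH:8]1C[C:5]1(C)C>>C[C:3](=[O:15])[C@@H:8](C[CH:5](C)C)[CH2:7]N` is the second reaction. Which has the higher barrier, the methyl shift across the five-membered nitrogen-oxygen ring or the opening of the cyclopropane with its hydroxyl hydrogen on the move, and how wide is the gap between them in electronic energy and in free energy?

I begin with the first reaction and its starting material, `C[C:14]1=[N:13][O:12][C:4](N)([CH3:6])C1`. It is a five-membered ring made of three carbons, one nitrogen and one oxygen. C14 is doubly bonded to N13, N13 is bonded to O12, O12 to C4, and an unlabelled methylene carbon links C4 back to C14. C14 carries a methyl group. C4 carries two groups outside the ring, a primary amino group and the methyl group C6. Nothing in the drawing bears a formal charge. The hydrogens sit on two methyl groups, one methylene group and the amino group.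

What changes is the place of one methyl group. C4-C6 breaks and C6-C14 forms. The methyl carbon C6 goes across the ring with its three hydrogens on it, from the carbon next to oxygen to the carbon next to nitrogen. C14 takes up a fourth substituent, and C14-N13 drops to a single bond. The product, `C[C:14]1([CH3:6])C[C:4](=[NH2+])[O:12][N-:13]1`, is again a five-membered ring with the same five ring atoms. C14 now holds two methyl groups, N13 is drawn with a negative charge, and the nitrogen outside the ring on C4 is drawn doubly bonded to C4, with a positive charge and both of its hydrogens. One carbon-carbon bond is given up and one is made, a neutral molecule ends with two opposite formal charges, and every hydrogen stays on the atom where it began.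

The second reaction starts from `C[C:3]([OH:15])([CH2:7]N)[CH:8]1C[C:5]1(C)C`. Here the ring is a cyclopropane. Its three corners are C5, which carries two methyl groups, an unlabelled methylene carbon, and C8, which carries one hydrogen and the side chain. The side chain begins at C3, a tertiary alcohol carbon. C3 holds a methyl group, the hydroxyl group made of O15 and H15, the aminomethyl arm that begins at C7, and the link to C8. The hydrogens sit on three methyl groups, two methylene groups, the ring carbon C8, the amino group and the hydroxyl group.

Three bonds break and two form. O15-H15 breaks and C5-H15 forms, which puts the hydroxyl hydrogen on the ring carbon with the two methyl groups. C5-C8 breaks, and the three-membered ring is gone. C3-C7 breaks and C8-C7 forms, which takes the aminomethyl arm from the alcohol carbon to its neighbour. C3-O15 rises to a double bond. The product, `C[C:3](=[O:15])[C@@H:8](C[CH:5](C)C)[CH2:7]N`, is an open chain. C3 is a ketone carbon with its methyl group, C8 is a stereocentre holding the acetyl group, the aminomethyl arm and an isobutyl group, and C5 sits in the isobutyl group with H15 on it. Neither side of the drawing bears a formal charge.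

Read side by side, the two drawings have things in common. Each starts from a molecule with a primary amine and with an oxygen on a fully substituted carbon. Each sends a carbon group from that carbon to another carbon: a methyl group two ring positions away in the first reaction, an aminomethyl group to the adjacent carbon in the second reaction. They also part ways in many respects. The five-membered ring is kept, the three-membered ring is opened. The first product is drawn with separated charges, the second is a neutral ketone. The oxygen ends in a carbonyl group in the second reaction and remains a ring member in the first. The molecules differ in size too, five carbons against eight. On the matter of hydrogen and of how many molecules are involved, one or more of the bonds that form or break in the second reaction end at a hydrogen atom, in the first reaction none does; both start from one molecule and end as one.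

Each barrier is counted from the minimum at the reactant end of the path; all stand at ωB97M-V/def2-TZVP on geometries from B3LYP-D3(BJ)/def2-SVP in the gas phase. A frequency calculation at B3LYP-D3(BJ)/def2-SVP gives the zero-point and thermal terms; the temperature is 298.15 K. For the first reaction, in kcal/mol: 76.6 in electronic energy, 73.9 with zero-point energy, 74.0 as an enthalpy, 74.1 as a free energy (harmonic, 1 atm), 73.9 as a free energy (low modes after Grimme, 1 M). The second reaction's barrier in kcal/mol: electronic energy 78.2; with zero-point energy 73.6; enthalpy 73.6; free energy (harmonic, 1 atm) 73.7; free energy (low modes after Grimme, 1 M) 73.6. Moving the standard state from 1 atm to 1 M leaves both free-energy barriers as they are: in each reaction one species goes in and one saddle point comes out. The low modes' treatment after Grimme moves the first reaction's barrier by -0.2 and the second's by -0.1 kcal/mol in the last step, apart from the standard state.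

Set the methyl shift beside the cyclopropane opening: the second reaction's barrier is the higher by 1.6 kcal/mol in electronic energy; in free energy (low modes after Grimme, 1 M) no more than 1.0 kcal/mol lies between the two. For the methyl group that goes from carbon to carbon, among the 5,257 reactions from one molecule with no hydrogen among the atoms whose bonds form or break the zero-point step has a median of -1.9 and its first and last tenth at -3.3 and -0.8 kcal/mol: the first reaction's, -2.7 kcal/mol, lies between these two tenths. With the hydroxyl hydrogen H15 going from O15 to C5, among the 107 reactions from one molecule, where a hydrogen goes from oxygen to carbon, the zero-point step has a median of -4.3 and its first and last tenth at -5.5 and -3.0 kcal/mol: the second reaction's, -4.6 kcal/mol, lies between these two tenths. Between the travelling methyl group and the travelling hydrogen, zero-point energy shifts the second reaction's barrier by -4.6 and the first reaction's by -2.7 kcal/mol; 1.9 kcal/mol lies between the two steps, and the lower one is the second reaction's. Count the bonds to hydrogen off the two drawings: above 2,500 cm-1 the first reaction has ten modes in the reactant and ten at the saddle point, the second seventeen and sixteen; in both the first count equals the number of bonds to hydrogen atoms; the second reaction has one such mode fewer at its saddle point and one bond to hydrogen that breaks, O15-H15; the first reaction has none fewer and none that breaks. O15-H15 breaks on the way to the ketone, and of the two zero-point steps the modes above 2,500 cm-1 give +0.2 in the first reaction and -5.6 kcal/mol in the second, 5.8 kcal/mol apart, the lower in the second reaction; all other modes together give -2.9 in the first and +1.0 kcal/mol in the second. Methyl shift against hydroxyl hydrogen transfer: in this pair, as in 79 of 100 of its kind, the lower zero-point step is that of the reaction with a hydrogen among the atoms whose bonds form or break. The modes above 2,500 cm-1 are the stretches of the bonds to hydrogen; in the second reaction the hydrogen whose bond breaks has no such stretch at the saddle point, and that stretch's zero-point energy comes off the barrier.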